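Take the step as drawn, `C[C@@H:7]1[CH:5]=[C:1](c2ccccn2)[CH2:2][S:9]1(=O)=O>>C/[CH:7]=[CH:5]/[C:1](c1ccccn1)=[CH2:2].O=[S:9]=O`, and start with what sits on and next to the reacting atoms. As drawn, from left to right, this step is a cheletropic loss of sulfur dioxide from a 3-sulfolene to a diene. What do you see in the reactant? `C[C@@H:7]1[CH:5]=[C:1](c2ccccn2)[CH2:2][S:9]1(=O)=O` is a five-membered ring of four carbons and one sulfur. Now walk round it, atom by atom. S9 carries two oxygens, each drawn with a double bond, and it is joined to two carbons, C7 and C2. What sits on C7? A methyl group and one hydrogen, and this centre is drawn with a defined configuration. What sits on C2? Two hydrogens: it is a plain methylene. C5 carries one hydrogen; it is joined to C7 on one side and by the ring's double bond to C1 on the other. C1 carries the pyridine ring, attached through the ring carbon next to the pyridine nitrogen, and C1 is also joined to C2. So the two carbons bonded to sulfur differ as drawn: C7 bears the methyl group, and C2 has the pyridine-bearing carbon as its neighbour.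

Which bonds have to go? Follow S9. Sulfur dioxide, `O=[S:9]=O`, holds S9 and its two oxygens and no carbon, so C7-S9 breaks and C2-S9 breaks. Two bonds break in this step, and no bond forms. What becomes of the four ring carbons? They stand as an open chain, C7, C5, C1, C2, in the diene `[CH2:2]=[C:1](/[CH:5]=[CH:7]/C)c1ccccn1`. Go along that chain bond by bond. C7-C5 is a single bond in the ring and rises to a double bond. C1-C2 is also a single bond in the ring and rises to a double bond. C5-C1 is the ring's double bond and drops to a single bond.

Where do the groups end up? The methyl group stays on C7, now a terminus of the diene, and the C7-C5 double bond is drawn trans, with the methyl group and C1 on opposite sides. C2 is the other terminus, a methylene end. The pyridine ring stays on C1, an inner carbon of the diene, and C5, with its one hydrogen, is the other inner carbon. The pyridine ring and the methyl group themselves stand unchanged on both sides of the arrow.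

Energies are electronic, at B3LYP-D3(BJ)/def2-SVP in the gas phase, counted from the minimum at the reactant end of the path; how far a bond has come means the share made of its change in Wiberg bond order between the path's two ends. This step's barrier is 19.8 kcal/mol and its reaction energy +3.4 kcal/mol. At the saddle point C7-S9 measures 2.50 Å (bond order 0.25) and C2-S9 measures 2.12 Å (bond order 0.46). There the two breaking bonds have come 53% of their way on the mean; in its class, 408 steps computed alike, the median is 54% and eight of ten lie between 50% and 58%: this step lies inside that span. Up to a reaction energy of +1.1 kcal/mol, their median, these steps make up the half with the lower reaction energies, with saddle points at a median of 54%; the other half at 55%: within a point of each other: in this class the two halves do not part; this step is of the half with the higher reaction energies. Beside two other classes computed alike, from the most downhill on, each with its median reaction energy and the median of how far the bonds have come at its saddle points: 205 steps of the kind a 1,3-dipolar cycloaddition of a nitrile sulfide to an alkyne: -75.4 kcal/mol, 18%; 37 steps of the kind a transfer of two hydrogens from formic acid to an imine, drawn as one step: -17.3 kcal/mol, 50%; this step's own class, 408 steps: +1.1 kcal/mol, 54%. Within 4 points of the median of this step's class: there lie eight of ten or more of its steps, and so much a next step of the class has to allow for. With the geometries unchanged, a better level, ωB97M-V/def2-TZVP, gives this step a barrier of 33.6 kcal/mol and a reaction energy of +15.6 kcal/mol. At ωB97M-V/def2-TZVP the median reaction energy for this step's class would be about +14 kcal/mol in place of +1.1 kcal/mol. At ωB97M-V/def2-TZVP the median reaction energy for the 1,3-dipolar cycloaddition of a nitrile sulfide to an alkyne would be about -83 kcal/mol in place of -75.4 kcal/mol.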